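Start with what sits on the reacting atoms. The diene `[CH2:2]=[CH:9][C:1](=[CH2:4])C#N` carries a cyano group on the inner carbon C1; C1 is joined to the methylene C4 and to C9, which in turn holds the methylene C2. The partner `[O:8]=[CH:3]C1CC1` is an aldehyde with a cyclopropyl ring on the carbonyl carbon C3 and the oxygen O8 beside it. To reach `N#C[C:1]1=[CH:9][CH2:2][O:8][C@H:3](C2CC2)[CH2:4]1`, C4-C3 forms and C2-O8 forms, C4-C1, C9-C2 and C3-O8 each drop to a single bond, and C1-C9 rises to a double bond next to the cyano group. The reacting atoms form a ring of six at the saddle point, which has the exo shape.

What would one expect without numbers? The forecaster reasoned that the cyano group pulls the frontier orbitals of the diene down while the carbonyl is itself poor in electrons, so that the two would pair weakly. It thought the cyclopropyl group should help only as a mild donor. An uncatalysed addition of a simple aldehyde should therefore be slow, and the forecaster expected a barrier on the high side for a pericyclic step. For the reaction energy the forecaster argued that turning a carbonyl into a carbon-oxygen single bond should pay back less than the all-carbon case, so it expected a moderately downhill step.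

Convention for everything below: barriers are counted from the separated molecules; unless something else is named they are given in electronic energy, in the gas phase, at ωB97M-V/def2-TZVP//B3LYP-D3(BJ)/def2-SVP. For this saddle point the calculation finds a barrier in electronic energy above the separated molecules at ωB97M-V/def2-TZVP//B3LYP-D3(BJ)/def2-SVP in the gas phase that comes to 30.0 kcal/mol. On that height, the blind forecast of 27.0 kcal/mol for the barrier in electronic energy above the separated molecules at ωB97M-V/def2-TZVP//B3LYP-D3(BJ)/def2-SVP in the gas phase was 3.0 kcal/mol too low. The blind forecast of -20.0 kcal/mol for the reaction energy in electronic energy between the separate, relaxed molecules of the two sides at ωB97M-V/def2-TZVP//B3LYP-D3(BJ)/def2-SVP in the gas phase was 6.1 kcal/mol too high.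

Now the same saddle point in the other kinds of energy. With zero-point energy, going from electronic energy to electronic energy with zero-point energy at B3LYP-D3(BJ)/def2-SVP in the gas phase raises the barrier, counted from the separated molecules, by 1.7 kcal/mol. For the enthalpy, going from electronic energy to enthalpy at B3LYP-D3(BJ)/def2-SVP in the gas phase moves the barrier, counted from the separated molecules, by 0.8 kcal/mol, which counts as about the same. The next stop is free energy, where going from electronic energy to free energy (harmonic, 1 atm) at B3LYP-D3(BJ)/def2-SVP in the gas phase raises the barrier, counted from the separated molecules, by 14.6 kcal/mol.

Note to self on the low modes after Grimme: the entropy of each vibration is placed between that of a harmonic oscillator and that of a free rotor, closer to the rotor the softer the vibration, while zero-point energy and enthalpy stay harmonic. With that treatment, going from electronic energy to free energy (low modes after Grimme, 1 atm) at B3LYP-D3(BJ)/def2-SVP in the gas phase raises the barrier, counted from the separated molecules, by 15.2 kcal/mol. Changing the standard state as well leaves a barrier in free energy (low modes after Grimme, 1 M) above the separated molecules at ωB97M-V/def2-TZVP//B3LYP-D3(BJ)/def2-SVP in the gas phase that comes to 43.4 kcal/mol.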